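Two new bonds have to be made in `[CH:6]#[N+:8][S-:9].Fc1ccc([CH:7]=[O:5])cc1>>Fc1ccc([C@H:7]2[CH:6]=[N:8][S:9][O:5]2)cc1`: C6-C7 joins the terminal carbon of one partner to the carbonyl carbon of the other, and S9-O5 joins the sulfur to the carbonyl oxygen. No atom leaves either partner. C7-O5 drops to a single bond. C6-N8, a triple bond as drawn on the left, stands as a double bond on the right. C7, C6, N8, S9 and O5 make up a five-membered ring, and the fluorophenyl group stays on C7. The step drawn here, read from left to right, is a 1,3-dipolar cycloaddition of a nitrile sulfide to a carbonyl group. This way round is one of two ways in which these two partners could add; calculation alone does not settle which way such partners take in an experiment.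

The saddle point of this step and the minima on both sides were optimised at B3LYP-D3(BJ)/def2-SVP in the gas phase, and every other level named below is a single point on those geometries. How high is the barrier at each level? What does each level give for the energy of the whole step? How far does each barrier stand from the value of the optimisation level? Energies are given in electronic energy at B3LYP-D3(BJ)/def2-SVP in the gas phase and a barrier is counted from the separated molecules, unless something else is named. The optimised structures start the series with a 13.8 kcal/mol barrier above the separated molecules, in electronic energy at B3LYP-D3(BJ)/def2-SVP in the gas phase. A single point on them brings a 19.0 kcal/mol barrier above the separated molecules, in electronic energy at M06-2X/6-311+G(d,p)//B3LYP-D3(BJ)/def2-SVP in the gas phase. The next level assigns the step a 13.0 kcal/mol barrier above the separated molecules, in electronic energy at PBE0-D3(BJ)/def2-TZVP//B3LYP-D3(BJ)/def2-SVP in the gas phase. Two levels remain, which share a method and differ in basis set. One of them returns an 18.7 kcal/mol barrier above the separated molecules, in electronic energy at ωB97X-D/6-311+G(d,p)//B3LYP-D3(BJ)/def2-SVP in the gas phase. The other yields a 19.1 kcal/mol barrier above the separated molecules, in electronic energy at ωB97X-D/def2-TZVP//B3LYP-D3(BJ)/def2-SVP in the gas phase.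

The ring product and the two starting molecules define a second quantity, taken here in the same order of levels. The optimisation level assigns a reaction energy that comes to -12.3 kcal/mol between the separate, relaxed molecules of the two sides, in electronic energy at B3LYP-D3(BJ)/def2-SVP in the gas phase. The series continues with a reaction energy that comes to -15.5 kcal/mol between the separate, relaxed molecules of the two sides, in electronic energy at M06-2X/6-311+G(d,p)//B3LYP-D3(BJ)/def2-SVP in the gas phase. Then stands a reaction energy that comes to -23.3 kcal/mol between the separate, relaxed molecules of the two sides, in electronic energy at PBE0-D3(BJ)/def2-TZVP//B3LYP-D3(BJ)/def2-SVP in the gas phase. The pair that differ in basis set give a reaction energy that comes to -14.8 kcal/mol between the separate, relaxed molecules of the two sides, in electronic energy at ωB97X-D/6-311+G(d,p)//B3LYP-D3(BJ)/def2-SVP in the gas phase. Its second member gives a reaction energy that comes to -19.5 kcal/mol between the separate, relaxed molecules of the two sides, in electronic energy at ωB97X-D/def2-TZVP//B3LYP-D3(BJ)/def2-SVP in the gas phase.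

Now the barriers return, each set against the value of the optimisation level. With B3LYP-D3(BJ)/def2-SVP as the reference, M06-2X/6-311+G(d,p)//B3LYP-D3(BJ)/def2-SVP gives a barrier, counted from the separated molecules, that is 5.2 kcal/mol higher, in electronic energy in the gas phase. Next in the series, with B3LYP-D3(BJ)/def2-SVP as the reference, PBE0-D3(BJ)/def2-TZVP//B3LYP-D3(BJ)/def2-SVP moves the barrier, counted from the separated molecules, by no more than 0.8 kcal/mol, in electronic energy in the gas phase: the two values count as about the same. The pair that share a method close the series. For the one named first, with B3LYP-D3(BJ)/def2-SVP as the reference, ωB97X-D/6-311+G(d,p)//B3LYP-D3(BJ)/def2-SVP gives a barrier, counted from the separated molecules, that is 4.9 kcal/mol higher, in electronic energy in the gas phase. For its partner, with B3LYP-D3(BJ)/def2-SVP as the reference, ωB97X-D/def2-TZVP//B3LYP-D3(BJ)/def2-SVP gives a barrier, counted from the separated molecules, that is 5.3 kcal/mol higher, in electronic energy in the gas phase.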